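`[H]/[N:9]=[C:7](\C)[CH2:1][CH:8](O)[OH:3]`

Notes on this one, groups first. C8 carries two hydroxyl groups and one hydrogen, and one of those hydroxyls is O3 with H3 on it. C1 is a methylene carbon with C8 on one side and C7 on the other. C7 is an imine carbon: it bears a methyl group, and its double bond runs to N9, which has one hydrogen of its own. So the reactant is a geminal diol and an imine in one open chain, with a single methylene between the two functions, and it is neutral at every atom. The step as drawn: `[H]/[N:9]=[C:7](\C)[CH2:1][CH:8](O)[OH:3]>>O[CH:8]=[O:3].C[C:7]([NH2:9])=[CH2:1]`. What is called its class here: steps of two public data sets, computed anew, whose bonds form, break and change in order between the same elements and in the same pattern as this one's.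

One molecule goes in and two come out. Six bonds change: one forms, two break, three change order. H3 is the hydrogen that travels, from oxygen to nitrogen: H3-O3 breaks and N9-H3 forms. C1-C8 breaks, and that is the carbon-carbon bond that splits the chain into two fragments. At the saddle point the reacting atoms N9, C7, C1, C8, O3 and H3 form a ring of six atoms. On the C8 side, C8-O3 rises to a double bond. The second hydroxyl group takes no part in any bond change and stays on C8, as does the hydrogen of C8, and that fragment is formic acid, `O=CO`. On the other side, C7-C1 rises to a double bond and C7-N9 drops to a single bond. C7 keeps its methyl group, C1 is now a methylene end, and N9 now bears two hydrogens as an amino group, which makes this fragment the enamine `C=C(C)N`.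

Barriers from the minimum at the reactant end of the path, in electronic energy, in the gas phase, on geometries optimised at B3LYP-D3(BJ)/def2-SVP. 30.1 kcal/mol at M06-2X/def2-TZVP, 30.1 kcal/mol at ωB97M-V/def2-TZVP: this step's barrier moves by 0.0 kcal/mol between the two. The 31 steps of its class computed alike show +0.5 kcal/mol in the median for that change, eight of ten between -0.1 kcal/mol and +1.4 kcal/mol: this step lies inside that span. A small median move, +0.5 kcal/mol: what counts on a next step of this class computed alike is the allowance, 0.9 kcal/mol around the barrier at M06-2X/def2-TZVP with the median added: it held in eight of ten or more of these steps. For this step too the sum came within the allowance: 30.6 kcal/mol, 0.5 kcal/mol from its barrier at ωB97M-V/def2-TZVP; with nothing added the two barriers lie 0.0 kcal/mol apart; this step is one of the 31 steps counted.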